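In the reaction as drawn, `[CH:9]#[N+:4][CH2-:6].C[C:8]#[C:5]c1cccnc1>>C[C:8]1=[C:5](c2cccnc2)[CH2:6][N:4]=[CH:9]1`, C9 carries one hydrogen and C6 carries two, while C8 bears a methyl group and C5 bears a pyridine ring. The step drawn here, read from left to right, is a 1,3-dipolar cycloaddition of a nitrile ylide to an alkyne.

The left side holds two molecules. In `[CH:9]#[N+:4][CH2-:6]`, a chain of three heavy atoms, C9 is triply bonded to N4, and N4 is singly bonded to C6; N4 bears a formal positive charge and C6 a formal negative charge. The second molecule, `C[C:8]#[C:5]c1cccnc1`, is an alkyne with its triple bond between C8 and C5, and its pyridine ring is attached through a ring carbon separated from the ring nitrogen by one further carbon. The right side holds a single molecule, `C[C:8]1=[C:5](c2cccnc2)[CH2:6][N:4]=[CH:9]1`. It contains a five-membered ring with one nitrogen atom. The ring atoms, in order, are C8, C5, C6, N4 and C9. Two bonds are new: C9-C8 forms between the hydrogen-bearing end of the chain and the methyl-bearing alkyne carbon, and C6-C5 forms between the methylene end and the pyridine-bearing alkyne carbon. No bond of the left side is gone. In the product, C8-C5 is a double bond, as is the bond between N4 and C9, and the formal charges are absent.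

Each reaction energy is taken between the separate, relaxed molecules of the two sides; the energies are electronic, in the gas phase; only the level of the energy changes: the geometries are those of B3LYP-D3(BJ)/def2-SVP. For this step the calculation gives a reaction energy of -81.9 kcal/mol at B3LYP/def2-SVP and of -89.5 kcal/mol at B3LYP-D3(BJ)/def2-SVP; the shift is -7.6 kcal/mol. Within the class, over 296 counted steps, the median shift is -7.3 kcal/mol, with eight of ten between -9.4 kcal/mol and -5.8 kcal/mol; this step is among those counted and lies inside that span. For a further step of this class, take 7.3 kcal/mol off the value at B3LYP/def2-SVP, and the result estimates its reaction energy at B3LYP-D3(BJ)/def2-SVP, usually to within 2.1 kcal/mol (how far the span above reaches from its median); the margin tells how well the one level can stand in for the other in this class, not how accurate either is. This step by the rule: -81.9 kcal/mol less 7.3 kcal/mol comes to -89.2 kcal/mol, where B3LYP-D3(BJ)/def2-SVP gives -89.5 kcal/mol, 0.3 kcal/mol away, inside the margin.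

How often such an estimate holds was counted on some computed cases of the class; for further cases it may hold less often.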